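`FC(F)(F)c1cccc([C:8]2=[CH:9][CH:7]=[CH:4][C@@H:6]2[SiH3:2])c1>>FC(F)(F)c1cccc([C:8]2([SiH3:2])[CH:9]=[CH:7][CH:4]=[CH:6]2)c1`

`CO[C:8]1=[CH:9][CH:7]=[CH:4][C@@H:6]1[SiH3:2]>>CO[C:8]1([SiH3:2])[CH:9]=[CH:7][CH:4]=[CH:6]1`

As drawn, from left to right, either reaction is a [1,5]-sigmatropic shift of a silyl group around a cyclopentadiene ring.

The one change between the two structures is the group on C8: the 3-(trifluoromethyl)phenyl member has an aryl ring there, joined through carbon, with the trifluoromethyl group meta to that link, and the methoxy member has a methyl ether, joined through oxygen. The rest of the two starting materials is identical. Each is a five-membered carbon ring. Going round it, the atoms are C8, C9, C7, C4 and C6, with double bonds between C8 and C9 and between C7 and C4. C6 is the saturated ring carbon, and it carries one hydrogen and the silyl group, whose silicon is Si2. C6 and C8 are direct neighbours in the ring.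

In both reactions Si2-C8 forms and Si2-C6 breaks, so the silyl group shifts from C6 to C8. In the ring, C8-C9 drops to a single bond, C7-C4 drops to a single bond, C9-C7 rises to a double bond and C6-C4 rises to a double bond. The varied group sits directly on C8, the atom that gains the bond to silicon, and next to C6, the atom that loses it. Each product is again a cyclopentadiene, now with C8 as the saturated ring carbon, carrying the silyl group and the varied group side by side on that one atom. C6 keeps its hydrogen and is now double-bonded to C4.

Both members' barriers are counted from the reactant at its lowest located minimum; every barrier below is computed at B3LYP-D3(BJ)/def2-SVP in the gas phase; no lower barrier is named where the two lie within 1.0 kcal/mol; no structure is optimised anew for the other kind of energy: geometries and harmonic frequencies are those of B3LYP-D3(BJ)/def2-SVP; for the free energies every molecule counts as an ideal gas at 1 atm and 298.15 K.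

For the 3-(trifluoromethyl)phenyl member the barrier in electronic energy is 17.3 kcal/mol, for the methoxy member it is 20.9 kcal/mol: the 3-(trifluoromethyl)phenyl member has the lower barrier, by 3.6 kcal/mol.

In free energy the barrier is 17.1 kcal/mol for the 3-(trifluoromethyl)phenyl member and 21.2 kcal/mol for the methoxy member; between the two lies a gap of 4.1 kcal/mol, the 3-(trifluoromethyl)phenyl member being the lower.

The change from electronic energy to free energy moves the 3-(trifluoromethyl)phenyl member's barrier by -0.2 kcal/mol and the methoxy member's by +0.3 kcal/mol; the methoxy member's barrier less the 3-(trifluoromethyl)phenyl member's makes a gap of +3.6 kcal/mol before the change and of +4.1 kcal/mol after, a move of 0.5 kcal/mol.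

Taking the counted pairs of the class together, 132 pairs of 107 reactions, the sizes of the moves have these medians: 0.5 kcal/mol for a barrier, 0.3 kcal/mol for a gap; for eight of ten gaps the move is 0.6 kcal/mol or less; 98 of the pairs have a gap that is called in electronic energy: in free energy the order is kept in 93 of these, turned round in none and too close to call in 5; the count takes in this pair too.

Should a further pair of this class come up, the gap in free energy is usually found within 0.6 kcal/mol of the gap in electronic energy; a barrier by itself moves by 0.5 kcal/mol in the median, more than a gap (0.3 kcal/mol) but less than twice as far; how true the harmonic treatment is lies outside these numbers.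

With 0.5 kcal/mol, the move of this pair's gap lies within the allowance of 0.6 kcal/mol; the order of the two holds, with the 3-(trifluoromethyl)phenyl member the lower in electronic energy as in free energy.

How often such an estimate holds was counted on some computed cases of the class; for further cases it may hold less often.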